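How high is the barrier of the step below, and how long is the forming bond at its transition state? The forecaster could see the reaction as drawn, `c1[nH]cn[c:3]1[CH:9]Cc1ccc2nccn2c1.c1(S([CH:2]=[CH2:4])(=O)=O)ccccc1>>c1ccccc1S([CH:2][CH2:4][C@@H:9]([c:3]1c[nH]cn1)Cc1ccc2nccn2c1)(=O)=O`, with its changing bonds marked. It could see none of the numbers of the calculation. In kind, the step is an addition of a carbon radical to an alkene with an acceptor group. The radical carbon C9 is bonded to C3 of the imidazole ring and carries a methylene group attached to the fused bicyclic ring system. C4 is the terminal carbon of the vinyl group, and C2 bears the phenylsulfonyl group. In the product C9-C4 is a new bond, C4-C2 becomes a single bond, and the radical carbon is C2.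

The forecaster reasoned that the ring on C9 would delocalize the radical much like a benzylic one, and that this stabilization would be lost on addition. That loss should raise the barrier, and the methylene branch should add a further cost at the forming bond. The forecaster argued that the electron-rich ring would make the radical nucleophilic, and that the sulfonyl group would lower the acceptor orbital of the alkene. Charge transfer into the sulfone should then help lower the barrier. Attack at the terminal carbon should help as well. The forecaster expected part of the attraction between the two partners to be lost at the attack geometry, which should add to the barrier. The forecaster concluded with a single figure for the barrier. The forecaster reasoned that a stabilized radical and a moderate energy release would place the transition state somewhat later than for a reactive alkyl radical, and it concluded with a single length for the forming bond.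

Now for the calculation. Structures and energies stem from a neural network potential named OrbMol v2. The measure is gas-phase electronic energy, from the partners' complex. The calculation shows a 15.1 kcal/mol barrier. The blind forecast of 11.0 kcal/mol for the barrier ended up 4.1 kcal/mol too low. For the whole step there is a -6.1 kcal/mol reaction energy, between the minima at either end. Only one starting conformer and arrangement of the partners was followed.

The geometries come next. The alkene bond shows C4-C2 at 1.32 Å at the reactant end, then C4-C2 at 1.36 Å at the saddle and C4-C2 at 1.48 Å at the path's product end. The link between the radical carbon and the imidazole ring shows a C9-C3 distance of 1.40 Å at the reactant end, then C9-C3 at 1.44 Å at the transition state and C9-C3 at 1.50 Å at the path's product end. The new bond shows a C9-C4 distance of 1.56 Å at the product end of the path and C9-C4 at 2.16 Å at the saddle point. The guess of 2.25 Å for C9-C4 proved 0.09 Å too long. The potential was built to copy ωB97M-V in def2-TZVPD.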